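On seeing the open chain `C=C/C=C\C=C\CC#N` beside the ring `N#CC[C@H]1C=CC=CC1`, the forecaster thought of a thermal ring closure of a triene in which the two chain ends join. The labelled reaction is `N#CC/[CH:3]=[CH:4]/[CH:5]=[CH:1]\[CH:6]=[CH2:2]>>N#CC[C@@H:3]1[CH2:2][CH:6]=[CH:1][CH:5]=[CH:4]1`. As drawn, C2 is the methylene end of the chain. C3 is the other end, and it bears the cyanomethyl group. The new bond is C2-C3, and it closes a ring of six carbon atoms. Within the chain the three double bonds and the two single bonds between them trade places on going to the product.

What would the substituent do to the barrier? The forecaster reasoned that the cyano group is separated from the triene by a saturated carbon. It reasoned that such a group could only pull weakly on the reacting carbons. The forecaster concluded that the group would neither help nor hurt the cyclic saddle point by any amount worth counting. The barrier was therefore expected to lie close to what the forecaster assumed for an unsubstituted closure of this kind.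

How long should the new bond be at the saddle point? The forecaster pictured a stretched contact between the two ends. It expected a distance clearly above that of a finished single bond, yet one that would be below the separation of the ends in the open chain.

Where on the path should the saddle point lie? The forecaster reasoned that the product would be the more stable side. It thought that the geometry at the top would still keep the character of the triene. From these two thoughts the forecaster inferred an early transition state.

Now to the calculation, beginning with the geometry of the closing ring. The optimised saddle point has a C2-C3 distance of 2.28 Å at the transition state. On this length, the forecast of 2.20 Å for C2-C3 came out 0.08 Å too short, which counts as a hit. Once the ring is closed, the path arrives at a C2-C3 distance of 1.54 Å at the product end of the path.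

The next question is how the bonds share the change, and a convention is needed for that: the charges are IAO charges and the bond orders are of Wiberg's kind, in the IAO basis, at B3LYP-D3(BJ)/def2-SVP. The new contact appears as C2-C3 with a bond order of 0.41 at the transition state. Of the drawn double bonds of the chain, the calculation has C2-C6 with a bond order of 1.48, C1-C5 with a bond order of 1.42 and C4-C3 with a bond order of 1.44. The two drawn single bonds of the chain appear as C6-C1 with a bond order of 1.43 and C5-C4 with a bond order of 1.44. As for the course of these changes, along the path the bonds change in one stage.

Do the two ends take up charge on the way to the top? The methylene end is C2 with a charge of -0.27 e at the reactant end of the path and then C2 with a charge of -0.28 e at the transition state. The substituted end is C3 with a charge of -0.12 e at the reactant end of the path and then C3 with a charge of -0.12 e at the transition state.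

How far along is the new bond when the top is reached? By bond order, C2-C3 has made 41% of its change in bond order. That brings up the place of the saddle point on the path: the blind forecast that the transition state would be early does not hold: the transition state is central.

What remains is the energy, and here the convention comes before any value: the level is ωB97X-D/def2-TZVP//B3LYP-D3(BJ)/def2-SVP in the gas phase and the energies are given in electronic energy, unless something else is named; a barrier is counted from the minimum at the reactant end of the path. The ring closure ends with a -25.8 kcal/mol reaction energy in electronic energy between the minima at the two ends of the path at ωB97X-D/def2-TZVP//B3LYP-D3(BJ)/def2-SVP in the gas phase. A surrounding medium was also tried: going from the gas phase to a conductor-like polarizable continuum model of toluene at B3LYP-D3(BJ)/def2-SVP, in electronic energy, moves the barrier, counted from the reactant at its lowest located minimum, by 0.1 kcal/mol, which counts as about the same. For the second medium, going from the gas phase to a conductor-like polarizable continuum model of acetonitrile at B3LYP-D3(BJ)/def2-SVP, in electronic energy, moves the barrier, counted from the reactant at its lowest located minimum, by 0.1 kcal/mol, which counts as about the same.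

How high is the climb itself? With the functional of the geometry optimisation the result is a 19.5 kcal/mol barrier in electronic energy above the minimum at the reactant end of the path at B3LYP-D3(BJ)/def2-SVP in the gas phase. The level that the text has adopted yields a 23.4 kcal/mol barrier in electronic energy above the minimum at the reactant end of the path at ωB97X-D/def2-TZVP//B3LYP-D3(BJ)/def2-SVP in the gas phase. The blind forecast of 31.0 kcal/mol for the barrier in electronic energy above the minimum at the reactant end of the path at ωB97X-D/def2-TZVP//B3LYP-D3(BJ)/def2-SVP in the gas phase came out 7.6 kcal/mol too high.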